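What sits on the reacting atoms? In `o1[cH:5][cH:3][cH:8][cH:2]1` the carbons C5 and C2 each stand next to the ring oxygen of a five-membered ring, and C3 and C8 lie between them. In `CO/[CH:4]=[CH:7]/C#N` the alkene carbon C4 bears a methoxy group and C7 bears a cyano group, on opposite sides of the double bond.

Which bonds must change to reach `CO[C@@H:4]1[C@@H:5]2O[C@@H:2]([CH:8]=[CH:3]2)[C@H:7]1C#N`? C5-C4 forms and C2-C7 forms. C5-C3, C8-C2 and C4-C7 each drop to a single bond. C3-C8 rises to a double bond. The reacting atoms form a ring of six atoms at the transition state, and the path treated is the endo one.

How high would the climb be, judged from the structures alone? The forecaster reasoned that the cyano group should help the alkene to react with furan, while the methoxy group was expected to cancel part of that help. It reasoned that furan should be a reluctant partner, so the barrier was expected in the middle to upper range for additions of this kind. For the reaction energy, the forecaster argued that giving up the ring's special stabilisation should offset what the new single bonds bring. It expected an energy release that stays mild.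

From where is the energy counted? In what comes next, barriers are counted from the separated molecules; unless something else is named they are given in electronic energy, in the gas phase, at ωB97M-V/def2-TZVP//B3LYP-D3(BJ)/def2-SVP.

On the height of the saddle point: the blind forecast of 21.0 kcal/mol for the barrier in electronic energy above the separated molecules at ωB97M-V/def2-TZVP//B3LYP-D3(BJ)/def2-SVP in the gas phase came out 6.7 kcal/mol too low.

The blind forecast of -15.0 kcal/mol for the reaction energy in electronic energy between the separate, relaxed molecules of the two sides at ωB97M-V/def2-TZVP//B3LYP-D3(BJ)/def2-SVP in the gas phase came out 7.5 kcal/mol too low.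

What do other levels give on unchanged geometries? Set side by side, keeping the structures of the saddle point and of the minima on both sides as B3LYP-D3(BJ)/def2-SVP gave them, the barrier in electronic energy above the separated molecules in the gas phase is 24.9 kcal/mol at B3LYP-D3(BJ)/def2-SVP, 23.5 kcal/mol at B3LYP-D3(BJ)/6-31G(d), 24.1 kcal/mol at M06-2X/6-31G(d), 24.0 kcal/mol at PBE0-D3(BJ)/def2-TZVP and 27.7 kcal/mol at ωB97M-V/def2-TZVP.

Against the geometry's own level, each shift can be stated singly. For the other basis set, in electronic energy in the gas phase, the change from B3LYP-D3(BJ)/def2-SVP to B3LYP-D3(BJ)/6-31G(d)//B3LYP-D3(BJ)/def2-SVP lowers the barrier, counted from the separated molecules, by 1.4 kcal/mol. With a different functional, in electronic energy in the gas phase, the change from B3LYP-D3(BJ)/def2-SVP to M06-2X/6-31G(d)//B3LYP-D3(BJ)/def2-SVP moves the barrier, counted from the separated molecules, by 0.9 kcal/mol, which counts as about the same. Finally, in electronic energy in the gas phase, the change from B3LYP-D3(BJ)/def2-SVP to PBE0-D3(BJ)/def2-TZVP//B3LYP-D3(BJ)/def2-SVP moves the barrier, counted from the separated molecules, by 1.0 kcal/mol, which counts as about the same.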